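Question: what happens to the atoms of the two molecules in `C[CH:2]=[CH2:6].[H]/N=[CH:9]\[NH2:5]>>C[CH2:2][CH3:6].N=[C:9]=[NH:5]`, and what margin belongs with the barrier of this step? In propene, `[CH2:6]=[CH:2]C`, a methyl group sits on C2, which also bears one hydrogen and is joined by a double bond to C6, a methylene end. In formamidine, `[H]/N=[CH:9]\[NH2:5]`, C9 bears H9 and stands between two nitrogens: an imine nitrogen with one hydrogen, joined to C9 by a double bond, and N5, an amino nitrogen bearing H5 and a second hydrogen, joined to C9 by a single bond. Two carbon-hydrogen bonds form, a carbon-hydrogen bond breaks, a hydrogen-nitrogen bond breaks, a carbon-nitrogen single bond becomes a double bond and a carbon-carbon double bond becomes a single bond: this step and the other members of its class, steps that start from two molecules, taken from a public data set and computed anew, share this pattern of bonds. Of a structure only the changing bonds, and which of them have an atom in common, decide on membership; 10 non-hydrogen atoms is the largest member's size. C9-H9 breaks and C2-H9 forms, which puts H9 on the carbon that bears the methyl group. N5-H5 breaks and C6-H5 forms, which puts H5 on the methylene end. N5-C9 rises to a double bond, and C2-C6 drops to a single bond. At the saddle point the reacting atoms form a ring of six atoms: C2, H9, C9, N5, H5 and C6. The products are propane, `C[CH2:2][CH3:6]`, whose C2 now bears two hydrogens and whose C6 is a methyl end, and carbodiimide, `N=[C:9]=[NH:5]`, whose C9 bears no hydrogen and holds a double bond to each nitrogen, with one hydrogen on N5. The two barriers are taken from the separated molecules; one level serves throughout, B3LYP-D3(BJ)/def2-SVP in the gas phase, for geometries and harmonic frequencies too; in this class two molecules meet at the saddle point. Vibrations keep half a quantum each even at absolute zero: the zero-point energy; its change on the way to the saddle point goes into the barrier. In electronic energy the barrier is 45.9 kcal/mol, with zero-point energy 42.5 kcal/mol: this step's correction comes to -3.4 kcal/mol. The class is counted over 51 steps: their median correction is -3.2 kcal/mol, and four in five of them fall between -3.7 kcal/mol and -2.8 kcal/mol; the step told here lies inside that range. With 3.2 kcal/mol taken off, the electronic barrier met the barrier with zero-point energy within 0.5 kcal/mol in at least four of five counted steps; the same serves for a further step of the class. 45.9 kcal/mol less 3.2 kcal/mol leaves 42.7 kcal/mol; computed: 42.5 kcal/mol; the gap, 0.2 kcal/mol, lies inside the margin.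

How often such an estimate holds was counted on some computed cases of the class; for further cases it may hold less often.

With the geometries unchanged, a better level, ωB97M-V/def2-TZVP, gives this step an electronic barrier of 55.1 kcal/mol.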